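Bonds to make in `[CH:4]#[N+:2][CH2-:6].C/[N:5]=[CH:9]/CC(F)(F)F>>C[N:5]1[CH2:6][N:2]=[CH:4][C@@H:9]1CC(F)(F)F`: C4-C9 and C6-N5. Bonds to break outright: none. The step drawn here, read from left to right, is a 1,3-dipolar cycloaddition of a nitrile ylide to an imine.

The ylide, `[CH:4]#[N+:2][CH2-:6]`, is a three-atom chain. C4 carries one hydrogen and a triple bond to N2, N2 carries the formal positive charge, and C6 is a methylene end with the formal negative charge. The imine, `C/[N:5]=[CH:9]/CC(F)(F)F`, has its double bond between C9 and N5. A methyl group stands on N5, while C9 carries one hydrogen and a methylene joined to a trifluoromethyl group. The ylide's two ends each find a partner in the imine: C4 bonds to C9, and C6 bonds to N5. C9-N5 drops to a single bond. In the product, `C[N:5]1[CH2:6][N:2]=[CH:4][C@@H:9]1CC(F)(F)F`, the new bonds close a neutral five-membered ring, and the ylide's triple bond is drawn as a double bond. C6 is now a ring methylene between two nitrogens, N5 is a tertiary amine nitrogen, and C9 is a stereocentre bearing the fluorinated side chain.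

Counted from the separated molecules: electronic energies, gas phase, geometries from B3LYP-D3(BJ)/def2-SVP throughout. The barrier of this step: 3.5 kcal/mol at B3LYP-D3(BJ)/def2-SVP; 6.3 kcal/mol at ωB97M-V/def2-TZVP; the move, +2.8 kcal/mol. Of its class 30 steps are computed alike: for them that move has a median of +2.3 kcal/mol, and eight of ten lie between +1.9 kcal/mol and +2.9 kcal/mol: this step lies inside that span. Take the barrier at B3LYP-D3(BJ)/def2-SVP of a next step computed alike and add the median of its class; the barrier at ωB97M-V/def2-TZVP should lie within 0.6 kcal/mol of that: in the class itself that held for eight of ten or more of the steps. With nothing added this step's barriers at B3LYP-D3(BJ)/def2-SVP and at ωB97M-V/def2-TZVP lie 2.8 kcal/mol apart; the class's median added gives a sum of 5.8 kcal/mol, 0.5 kcal/mol away: within the allowance. The 30 steps counted include this step.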